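Two groups stand out in the drawing of this step, `C[Si:2](C)(C)[C@@H:5]1[CH:8]=[CH:9][CH:7]=[C:4]1c1ccoc1>>C[Si:2](C)(C)[C@H:8]1[CH:5]=[C:4](c2ccoc2)[CH:7]=[CH:9]1`: a trimethylsilyl group and a furyl group, each attached to a carbon of the same carbocycle. Each of the two molecules contains one carbocycle of five atoms, with two double bonds. In the reactant `C[Si:2](C)(C)[C@@H:5]1[CH:8]=[CH:9][CH:7]=[C:4]1c1ccoc1`, the silicon atom Si2 carries three methyl groups and is bonded to C5, the one saturated carbon of the ring, which also bears a hydrogen. C5 has two ring neighbours. One of them is C4, which carries the furyl group, a furan ring attached through the ring carbon one atom removed from its oxygen. The other is C8, which bears a hydrogen and is doubly bonded to C9. C9 and C7 each bear a hydrogen, and C7 is doubly bonded to C4. The silicon-bearing carbon thus stands between a hydrogen-bearing alkene carbon and a furyl-bearing one. The product `C[Si:2](C)(C)[C@H:8]1[CH:5]=[C:4](c2ccoc2)[CH:7]=[CH:9]1` is an isomer with its ring atoms in the same sequence. Here Si2 is bonded to C8, now the saturated ring carbon, which keeps its hydrogen. The ring neighbours of C8 are C5 and C9, and each of them bears a hydrogen. The furyl group remains on C4, which is now separated from the silicon-bearing carbon by C5.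

As drawn, from left to right, this step is a [1,5]-sigmatropic shift of a silyl group around a cyclopentadiene ring.

One bond forms and one breaks: Si2-C8 forms and Si2-C5 breaks. The silyl group therefore passes from C5 to its ring neighbour C8, the neighbour that carries a hydrogen and no furyl group. Four ring bonds change in the same step. C5-C4 rises to a double bond, and C9-C7 rises to a double bond. C8-C9 drops to a single bond, and C7-C4 drops to a single bond. C4 is doubly bonded in both structures, to C7 in the reactant and to C5 in the product. The three methyl groups stay on silicon, the furyl group stays on C4, and each hydrogen stays on its carbon.

Counted from the minimum at the reactant end of the path, the energies are electronic, at B3LYP-D3(BJ)/def2-SVP in the gas phase; how far a bond has come is measured by the share made of its change in Wiberg bond order from end to end of the path. This step's barrier is 15.2 kcal/mol and its reaction energy +1.1 kcal/mol. The saddle point in numbers: Si2-C8 2.20 Å (bond order 0.39) and Si2-C5 2.20 Å (bond order 0.37). The 152 steps of its class, computed alike, have a median of 51% for how far the two forming and breaking bonds have come at the saddle point, and eight of ten lie between 49% and 54%; here it is 51% on the mean: this step lies inside that span. Cut in two at their median reaction energy, +1.4 kcal/mol, these steps part so: the half with the lower reaction energies has its saddle points at a median of 50%, the other half at 52%: in this class the bonds have come less far at the saddle points of the steps with the lower reaction energies; this step is of the half with the lower reaction energies. Beside two other classes computed alike, from the most downhill on, each with its median reaction energy and the median of how far the bonds have come at its saddle points: a diimide reduction of an alkene, 222 steps: -71.4 kcal/mol, 21%; a propargyl Claisen-type [3,3]-sigmatropic rearrangement to an allene, 120 steps: -24.9 kcal/mol, 38%; this step's class, 152 steps: +1.4 kcal/mol, 51%. On a next step of this step's class allow for 3 points to either side of the class's median: eight of ten or more of its steps lie within that; less far the lower that next step's reaction energy.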